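The groups beside the metal come first, and the step puts them all in view: `[Rh+2:5]<-1<-2<-3<-4(<-[n:6]5c(N(C)C)nccc5-c5cc(cc[cH:3]5)NC(=O)Nc5cc(ccc5)F)([O:1]C(C)=[O:4])<-[c]5(C)[c-]1(C)[c]4(C)[c]3(C)[c]25C>>[Rh+2:5]<-1<-2<-3<-45(<-[n:6]6c(-c7cc(cc[c:3]75)NC(Nc5cc(F)ccc5)=O)ccnc6N(C)C)(<-[O:1]=C(C)[OH:4])<-[c]5([c]1([c]4([c]2([c-]53C)C)C)C)C`

In the starting complex Rh5 holds pentamethylcyclopentadienyl and acetate, and N6 of the pyrimidine ring is bonded to Rh5 as well, with a dimethylamino group on the ring carbon beside it. The aryl ring on that pyrimidine carries a urea, which leads on to a fluorinated phenyl ring. It is not drawn, but at the start C3 is in contact with Rh5.

What happens here is a carbon-hydrogen cleavage at rhodium in which a bound carboxylate takes the hydrogen. By the drawing, Rh5-C3 and H3-O4 form, and C3-H3 breaks, and the new ring has five members: Rh5, N6, a pyrimidine carbon, an aryl carbon and C3. OrbMol v2 (a neural network potential) produced both energies and geometries. The system is a cation with one charge, taken without a counterion. Opening the carboxylate chelate comes before this step and is not in the barrier.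

The forecaster had the drawing, the kind of step and a note on the starting form, and no number, and it read the metal as electrophilic, a cationic centre under a bulky, electron-rich ring, with N6 holding the aryl ring close and a five-membered metallacycle closing in the step. Acetate was bound through O1 only, which in its view left O4 free as an internal base. It took the contact between C3 and the metal as a preorganised, weakly agostic-like minimum, with much of the cost of bringing the arene in already paid, and it put the barrier below what a chelating acetate would demand. What remained to pay was stretching C3-H3 and turning the aryl ring towards the pyrimidine plane, and it thought the dimethylamino group beside N6 would resist that turn by pressing on the methylated ring, while the remote urea would do little. For the product it weighed the strong new Rh5-C3 bond and the acid held through its carbonyl oxygen O1 against the lost carbon-hydrogen bond and the lost metal-acetate bond. A cationic metal held a neutral acid less well than an anionic carboxylate and the chelate was strained, so it settled on a mildly downhill step. It pictured the saddle as a concerted, fairly late proton transfer, with Rh5-C3 almost formed, C3-H3 clearly stretched and the hydrogen approaching O4.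

Now the calculation. OrbMol v2 imitates ωB97M-V/def2-TZVPD; a small network trained at this level on similar steps corrected its electronic energies. Zero-point energy is left out of the electronic energies, while a hydrogen moves in this step. Counting starts at the starting form, with gas-phase electronic energy. The path from the reactant form passes a saddle point 11.3 kcal/mol above the start. The barrier comes from a single initial conformer. The guess for the barrier, 11.0 kcal/mol, lay 0.3 kcal/mol too low. The second minimum sits 5.3 kcal/mol below the first, which leaves a return barrier of 16.6 kcal/mol. The guess of -4.0 kcal/mol for end minus start lay 1.3 kcal/mol too high.

On to the geometry, starting at the metal. Rh5-C3 passes from 2.57 Å through 2.18 Å at the saddle to 2.02 Å. For Rh5-C3 at the transition state the guess stood at 2.21 Å, 0.03 Å too long. The hydrogen comes next. C3-H3 is 1.09 Å in the reactant form and 1.32 Å in the transition state, and at the transition state H3-O4 is 1.32 Å, in the product form 0.98 Å. The guess for C3-H3 at the saddle point, 1.38 Å, proved 0.06 Å too long. Back on the acetate, Rh5-O1 goes from 2.07 Å through 2.12 Å at the saddle to 2.18 Å. The angles finish these notes. At the transition state the angle C3-H3-O4 comes to 170°. The angle O1-Rh5-C3 is 93° in the transition state, and the angle N6-Rh5-C3 passes from 76° in the transition structure to 78° in the product form.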